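Start with the drawing and look at what sits on the reacting atoms: `N#CC[N:8]=[N+:5]=[N-:6].COC(OC)/[CH:3]=[CH:2]\C>>COC(OC)[C@@H:3]1[N:8](CC#N)[N:5]=[N:6][C@@H:2]1C`. Partner A is `N#CC[N:8]=[N+:5]=[N-:6]`, which bears N5, N6 and N8, and partner B is `C/[CH:2]=[CH:3]\C(OC)OC`, which bears C2 and C3. What hangs on those atoms? N8 carries a methylene group, and that methylene carries the cyano group. N6 is the open end of the azide and bears no substituent. On the other side, C2 carries a methyl group, and C3 carries the acetal carbon with its two methoxy groups.

As drawn, from left to right, this step is a 1,3-dipolar cycloaddition of an azide to an alkene.

Which bonds have to form? You can count them off the drawing. Two bonds form, N8-C3 and N6-C2, and the product has a ring of five atoms: C3, N8, N5, N6 and C2. N8-N5 drops to a single bond, and C3-C2 drops to a single bond.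

What would you make of these groups with only the drawing in front of you? The forecaster reasoned that the cyano group pulled electron density out of the azide. It reasoned that the terminal N6 would then be the more electrophilic end. The forecaster mistakenly thought that the oxygens of the acetal could stabilize positive character at C3, when in fact they sit beyond a saturated carbon and withdraw electron density inductively. The forecaster expected N6-C2 to be further along than N8-C3 at the transition state. The forecaster guessed a length for each forming bond, with N8-C3 as the longer of the two. The forecaster judged that the cis pair of substituents would add to the barrier, and it expected the cyano group to help only in part.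

Now move to the saddle point and put the structures to the test. Charges are IAO charges and bond orders are Wiberg bond orders in the IAO basis, at B3LYP-D3(BJ)/def2-SVP. How long are the two new bonds there? The optimised structure has lengths of 2.21 Å for N8-C3 and 2.09 Å for N6-C2 at the transition state. At C3, the forecast of 2.36 Å for N8-C3 was 0.15 Å too long, which counts as a hit. The forecast of 2.12 Å for N6-C2 was 0.03 Å too long, which counts as a hit.

How far has each bond come? N8-C3 stands at 32% of its change in bond order, and N6-C2 stands at 38% of its change in bond order. The blind forecast that N6-C2 would be further along than N8-C3 at the transition state has the numbers leaning its way: they put N6-C2 ahead, though not by enough on every measure for a firm call. And the old bonds of the two partners? In the calculation you find N8-N5 with a bond order of 1.41 at the transition state and C3-C2 with a bond order of 1.51. Where does that place the saddle point on the path? This is an early transition state. How many stages do you see? Along the path the bonds change in one stage.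

Only now ask how high the step is. Unless the sentence names something else, read every energy as electronic energy at ωB97M-V/def2-TZVP on geometries from B3LYP-D3(BJ)/def2-SVP in the gas phase and every barrier as measured from the complex of the two partners. For the climb, the calculation gives a 23.6 kcal/mol barrier above the complex of the two partners, in electronic energy at ωB97M-V/def2-TZVP//B3LYP-D3(BJ)/def2-SVP in the gas phase. The blind forecast of 22.0 kcal/mol for the barrier in electronic energy above the complex of the two partners at ωB97M-V/def2-TZVP//B3LYP-D3(BJ)/def2-SVP in the gas phase was 1.6 kcal/mol too low, which counts as a hit.

What does it cost to bend each partner into shape? The electronic distortion energy of partner B at B3LYP-D3(BJ)/def2-SVP in the gas phase, 8.7 kcal/mol, is smaller than that of partner A, 23.3 kcal/mol. Beside those two costs stands an electronic interaction energy of -22.9 kcal/mol between the two distorted partners at the transition state at B3LYP-D3(BJ)/def2-SVP in the gas phase.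

One question remains: where does the step end? The path closes with a -28.5 kcal/mol reaction energy between the minima at the two ends of the path, in electronic energy at ωB97M-V/def2-TZVP//B3LYP-D3(BJ)/def2-SVP in the gas phase.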